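Look first at what hangs on the reacting atoms of `C/[C:3]([C:2]([CH:5]=O)=[CH2:6])=[C:1](\N)O`. C1 carries an amino group and a hydroxy group and is drawn with a double bond to C3. C3 bears a methyl group and is joined to C2. C2 holds the formyl carbon C5 and is drawn with a double bond to the methylene carbon C6. Now look at the product, `C[C:3](=[C:2]=[CH2:6])[C:1](N)(O)[CH:5]=O`. What has moved? The formyl group has: C2-C5 breaks and C1-C5 forms. C1-C3 drops to a single bond, and C3-C2 rises to a double bond, so C3, C2 and C6 end up as an allene. At the transition state four of the labelled atoms form a ring, and C6 lies outside it.

What would you expect from these drawings alone? A forecaster who saw only the structures reasoned, mistakenly, that the two heteroatom groups would make C1 a nucleophilic carbon, when such π donors in fact make the far alkene carbon, C3, the nucleophilic one. It thought that the formyl carbon would be the electrophilic partner. The forecaster expected an attack of C1 on C5 to be the opening motion. It expected charge separation to build during that attack. It reasoned that the old bond to C2 would lengthen only once the new bond had largely been made. From that the forecaster expected one transition state but a path with two distinguishable stages. For the height, the forecaster argued that a four-membered arrangement should be costly, and it thought that the polarisation would bring the cost down considerably. It expected the transition state to lie roughly midway in terms of bond change.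

Now walk the path with me. Two conventions before any number: barriers are counted from the minimum at the reactant end of the path; unless something else is named they are given in electronic energy, in the gas phase, at B3LYP-D3(BJ)/def2-SVP; and bond orders are Wiberg bond orders in the IAO basis.

Where do C5 and its two partners stand at a point near the reactant end? In the calculation, at 24% of the stretch of the path in which the bonds change the electronic energy at B3LYP-D3(BJ)/def2-SVP in the gas phase is 33.5 kcal/mol above the minimum at the reactant end of the path, with C1-C5 at 2.64 Å (bond order 0.03), C2-C5 at 1.51 Å (0.96).

Keep your eye on the same two distances and go on to the top. Where is it? The optimised path says that the transition state comes at 75% of the stretch of the path in which the bonds change. How high is it? The climb comes out as an 80.8 kcal/mol barrier in electronic energy above the minimum at the reactant end of the path at B3LYP-D3(BJ)/def2-SVP in the gas phase. A single-point energy on the same geometry yields a 75.6 kcal/mol barrier in electronic energy above the minimum at the reactant end of the path at ωB97M-V/def2-TZVP//B3LYP-D3(BJ)/def2-SVP in the gas phase. Set against that height, the blind forecast of 32.0 kcal/mol for the barrier in electronic energy above the minimum at the reactant end of the path at B3LYP-D3(BJ)/def2-SVP in the gas phase lies 48.8 kcal/mol under the calculated value.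

How do the two bonds compare at the top? C1-C5 and C2-C5 are about equally far along at the transition state. Regarding its position, the blind forecast that the transition state would be central holds: judged by how far the bond changes have come, the transition state is central.

And the sequence of the two bonds along the way? Here C1-C5 reaches half of its change at 73% of the stretch of the path in which the bonds change, and C2-C5 reaches half of its change at 74% of that stretch. The blind forecast that C1-C5 would change before C2-C5 along the path stays open: the calculation does not settle it. On the shape of the path as a whole, the forecast that the path would run in two stages does not hold: the path has a single stage.

Finally, look at where the formyl carbon sits close to the product end: at 98% of the stretch of the path in which the bonds change the electronic energy at B3LYP-D3(BJ)/def2-SVP in the gas phase is 54.4 kcal/mol above the minimum at the reactant end of the path, with C1-C5 at 1.57 Å (bond order 0.86), C2-C5 at 2.36 Å (0.10).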